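Question: for the addition of `C=C` to `[H]/N=C(/N)C=O` that gives `[H]/N=C(/N)CCC=O`, how high is the barrier, how long are the two new bonds at the saddle point, and where between the two sides does that saddle point lie?

The forecaster could see the drawn structures, the list of bonds that change, and the method to be used; it could see no number of the calculation. With labels the step is `[CH2:6]=[CH2:9].[H]/N=[C:7](/N)[CH:5]=O>>[H]/N=[C:7](/N)[CH2:6][CH2:9][CH:5]=O`. In the reactant the formyl carbon C5 is bonded to the amidine carbon C7. In the product the two carbons of the alkene stand between them. C9-C5 forms, C6-C7 forms, and C5-C7 breaks. C9-C6 drops to a single bond. The reacting atoms at the transition state form a ring of four atoms.

The forecaster reasoned that a four-centre exchange with only four electrons in the ring would get no help from cyclic delocalisation, so that the barrier should be very high. It expected the formyl group to be a good migrating group, and it expected polar assistance to put the barrier in the lower part of the range it thought usual for such exchanges. The forecaster thought that the amidine carbon would engage the alkene through its pi system, so that C6-C7 should be the shorter of the two new contacts. The formyl carbon was expected to reach C9 at a longer distance, with the old bond substantially stretched. The forecaster judged that the reaction would release energy, but it argued that the strong distortion should make the transition state central and not early.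

The energies are electronic energies at B3LYP-D3/TZVP in the gas phase, each side as the set optimised it, each molecule on its own: the energies and the saddle point come from the RGD1 data set, which assigned the saddle point to this reaction with a trained classifier and reports no path followed from it at a DFT level. Ours are the bond orders (Wiberg, IAO basis) and the IAO charges, at B3LYP-D3(BJ)/def2-SVP on the set's geometries.

The geometry comes before the energies. For the bond from the formyl carbon, the optimised saddle point has a C9-C5 distance of 1.70 Å at the transition state. On this contact, the forecast of 2.25 Å for C9-C5 is 0.55 Å longer than the calculated value. The bond to the amidine carbon is next, and here the structure shows a C6-C7 distance of 2.26 Å. The forecast of 1.75 Å for C6-C7 is 0.51 Å shorter than the calculated value. The bond between the two original neighbours appears with a C5-C7 distance of 1.90 Å.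

The bond orders describe the same picture bond by bond. On the two new bonds: C9-C5 has made 66% of its change in bond order, and C6-C7 has made 25% of its change in bond order. For the old bond, C5-C7 has made 48% of its change in bond order. The alkene bond has a bond order of 1.22 for C9-C6. As a single figure, the three forming and breaking bonds have made 46% of their change in bond order on average. Concerning the position of the saddle point, the blind forecast that the transition state would be central holds: this is a central transition state.

Now the energies. Between the two sides the calculation finds a reaction energy that comes to -25.9 kcal/mol. For the way back there is an 83.7 kcal/mol reverse barrier above the product. The forward direction has a barrier above the separate reactants that comes to 57.8 kcal/mol. As for this height, the blind forecast of 78.0 kcal/mol for the barrier lies 20.2 kcal/mol over the calculated value.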